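What could the forecaster see? It had the two structures, the bonds that change, the level and the medium. It had no number of the calculation, so every figure it named was blind. I start where it started, with the reaction as drawn: `COC(=O)[c:5]1[n:11][n:1][cH:7][n:6][n:8]1.c1cncc([C:9]#[CH:4])c1>>COC(=O)[C@@:5]12[N:11]=[N:1][C@@H:7]([N:6]=[N:8]1)[CH:4]=[C:9]2c1cccnc1`

As drawn, from left to right, this step is a Diels-Alder reaction of an azine with an alkyne.

Partner A is `COC(=O)[c:5]1[n:11][n:1][cH:7][n:6][n:8]1`, which bears N1, C5, N6, C7, N8 and N11, and partner B is `[CH:4]#[C:9]c1cccnc1`, which bears C4 and C9.

I read the drawing first and commit to what it shows. Partner A is a six-membered ring of four nitrogens and two carbons. C5 carries the ester group and lies between N8 and N11. C7 carries a hydrogen and lies between N1 and N6. Partner B is a terminal alkyne: C4 carries a hydrogen and C9 carries the pyridyl ring. Two bonds form, C5-C9 and C7-C4. In the product, C5 and C7 are joined by three bridges of two atoms each: N11-N1, N8-N6 and C9-C4. C9-C4 is drawn triple on the left and double on the right. That settles the drawing.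

Now the forecaster's reasoning, in short. The forecaster reasoned that an alkyne would be a weak partner for this ring. It guessed a figure for the barrier from that. The forecaster reasoned that the ester group and the pyridyl ring would both bear on the one new bond C5-C9. It expected that bond to form more slowly than C7-C4. It expected C5-C9 to be the longer of the two at the transition state. The forecaster reasoned that a strongly exothermic step should have an early transition state. It expected both forming bonds to be long there, and it guessed a length for each.

Now I open the calculation. My plan is fixed: geometry, then bonding, then energy. I begin with the nature of the path. The path runs in one stage. The saddle point has a single imaginary frequency of 466i cm-1.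

I go to the ester end of the ring. The optimised structure has C5-C9 measuring 2.55 Å at the transition state. The forecast of 2.40 Å for C5-C9 proved 0.15 Å too short, which counts as a hit.

I cross to the other end of the ring, where the hydrogen-bearing carbons meet. The same structure has C7-C4 measuring 1.97 Å. The forecast of 2.20 Å for C7-C4 proved 0.23 Å too long.

I need a yardstick for those two distances. The finished adduct has C5-C9 measuring 1.50 Å at the product end of the path and C7-C4 measuring 1.48 Å.

Distances are settled, so I turn to the electrons. Charges are IAO charges and bond orders are Wiberg bond orders in the IAO basis, at B3LYP-D3(BJ)/def2-SVP.

The two forming bonds stand at a bond order of 0.17 for C5-C9 at the transition state and a bond order of 0.44 for C7-C4. Next I set each against its end point. C5-C9 has covered 17% of the way to its product bond order, and C7-C4 has covered 42% of the way to its product bond order. The two forming bonds have made 29% of their change in bond order on average. The blind forecast that the transition state would be early holds: the transition state is early.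

I compare the two bonds directly. At the transition state, C5-C9 is less advanced than C7-C4. Along the path C7-C4 changes before C5-C9. The motion through the saddle point is the next thing I check. C5-C9 makes up 16% of the stretching of the two forming bonds in the imaginary mode, and C7-C4 makes up 84% of the stretching of the two forming bonds in the imaginary mode.

The bonds of the three bridges come next. Within partner B I find a bond order of 2.41 for C9-C4 at the transition state. Within partner A I find a bond order of 1.59 for N11-N1 and a bond order of 1.58 for N8-N6.

Then the charge between the two molecules. Partner A has taken up 0.16 e of charge at the transition state, and partner B has given up 0.16 e of charge at the transition state.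

Energy remains, and I have kept it for the end. Here the level is ωB97M-V/def2-TZVP//B3LYP-D3(BJ)/def2-SVP in the gas phase, energies are told in electronic energy and a barrier is measured from the complex of the two partners, save where something else is named. The step as a whole comes to a -32.2 kcal/mol reaction energy between the minima at the two ends of the path, in electronic energy at ωB97M-V/def2-TZVP//B3LYP-D3(BJ)/def2-SVP in the gas phase. For the climb to the saddle point, the calculation gives a barrier that comes to 22.7 kcal/mol above the complex of the two partners, in electronic energy at ωB97M-V/def2-TZVP//B3LYP-D3(BJ)/def2-SVP in the gas phase. The blind forecast of 20.0 kcal/mol for the barrier in electronic energy above the complex of the two partners at ωB97M-V/def2-TZVP//B3LYP-D3(BJ)/def2-SVP in the gas phase proved 2.7 kcal/mol too low.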